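Question: for the reaction between this sulfonyl azide and this aryl alkyne, which bonds change and how high is the barrier of the step?

Answer: in `CS(=O)(=O)[N:8]=[N+:9]=[N-:5].C[C:7]#[C:4]c1cccc(C#N)c1>>CS(=O)(=O)[n:8]1[n:9][n:5][c:7](C)[c:4]1-c1cccc(C#N)c1`, N8 is the azide nitrogen that carries the methylsulfonyl group, N9 is the central nitrogen with the formal positive charge, and N5 is the terminal nitrogen with the formal negative charge. In the alkyne, C7 bears the methyl group and C4 bears the benzene ring. That ring holds a cyano group meta to the carbon-carbon triple bond. The cyano group is drawn unchanged on the product side.

The azide brings a chain of three nitrogens and the alkyne brings two carbons. Three nitrogens and two carbons make up the five-membered ring of the product. Reading around that ring, N8 is joined to N9, N9 to N5, N5 to C7, C7 to C4, and C4 back to N8. Each end of the nitrogen chain therefore meets one carbon of the alkyne. The nitrogen with the methylsulfonyl group stands next to the carbon with the aryl group, and the terminal nitrogen stands next to the carbon with the methyl group. The formal charges of the azide are gone in the product, which is drawn neutral. Every atom of the two reactants is still present in the product, and N8 now has three bonds, to sulfur, N9 and C4. What remains is the height of this step.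

No structure was relaxed in a solvent: each number there rests on single points at the gas-phase geometries and is set against the gas phase; energies are electronic, at B3LYP-D3(BJ)/def2-SVP, the barrier counted from the complex of the two partners; 0.5 kcal/mol or less counts as about the same. The calculation finds for this step a barrier of 25.3 kcal/mol in the gas phase. The methylsulfonyl group stands on N8 in reactant and product alike. In acetonitrile the conductor-like model lowers the barrier by 1.7 kcal/mol and SMD lowers it by 2.0 kcal/mol. The methyl group stands on C7 from the alkyne to the ring. In toluene the conductor-like model lowers the barrier by 0.9 kcal/mol and SMD lowers it by 1.0 kcal/mol. The aryl group with its cyano group stands on C4 on both sides of the reaction. Acetonitrile leaves the barrier 0.8 kcal/mol below where toluene leaves it, both in the conductor-like model. The charges are IAO charges. The labelled atoms are N8, N9 and N5 of the azide chain and C4 and C7 of the alkyne; N8-C4 and N5-C7 form, and the bond orders of N9-N5 and C4-C7 go down. Signs aside, the labelled atoms bear 0.25 e less charge at the transition state than at the reactant end of the path. In every 100 steps computed alike whose labelled atoms bear over 0.10 e less charge, signs aside, at the transition state, acetonitrile in the conductor-like model lowers the barrier in 30, raises it in 35 and leaves it about the same in 35: this step belongs to the 30 with the lower barrier; in SMD acetonitrile lowers this step's barrier.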